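`CC(=O)[N-:9]/[N+:1](C)=[N:6]/C(F)(F)F.FC(F)(F)[C:5]#[CH:2]>>CC(=O)[N:9]1[N:1](C)[N:6](C(F)(F)F)[C:5](C(F)(F)F)=[CH:2]1`

`CC(=O)[N-:9]/[N+:1](C)=[N:6]/C(F)(F)F.C[C:5]#[CH:2]>>CC(=O)[N:9]1[N:1](C)[N:6](C(F)(F)F)[C:5](C)=[CH:2]1`

The two reactions drawn here belong to one class: read from left to right, each is a 1,3-dipolar cycloaddition of an azimine to an alkyne.

The single change between the two structures is the group on C5 of the alkyne: a trifluoromethyl group in the trifluoromethyl member, a methyl group in the methyl member. Everything else in the two drawings is common to both. The azimine is an open chain of three nitrogens. N9, at one end, carries an acetyl group and a formal negative charge. The central N1 carries a methyl group and a formal positive charge, and it is double-bonded to N6. N6, at the other end, carries a trifluoromethyl group of its own in both members. The alkyne has a C5-C2 triple bond, with a hydrogen on C2.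

In both members the two ends of the chain close onto the alkyne: N6-C5 forms and N9-C2 forms. The N6-N1 double bond drops to a single bond, and the C5-C2 triple bond drops to a double bond. No bond breaks in the drawing. The varied group sits directly on C5, an atom that gains a bond.

Each product is a neutral ring of five atoms: N9, N1, N6, C5 and C2. The acetyl group stays on N9, the methyl group on N1 and the hydrogen on C2. In the trifluoromethyl member's product, trifluoromethyl groups stand on the neighbouring ring atoms N6 and C5. In the methyl member's product, N6 bears a trifluoromethyl group and C5 a methyl group.

No lower barrier is named where the two lie within 1.0 kcal/mol; one set of geometries, from the gas phase, serves both media; the two barriers have one kind of zero: the separated molecules; the kind of energy and the level stay the same throughout: electronic energy, at B3LYP-D3(BJ)/def2-SVP. The barriers in the gas phase are 5.6 kcal/mol for the trifluoromethyl member and 7.3 kcal/mol for the methyl member; between the two lies a gap of 1.7 kcal/mol, the trifluoromethyl member being the lower. In a conductor-like polarizable continuum model of toluene one finds a barrier of 7.1 kcal/mol for the trifluoromethyl member and of 9.4 kcal/mol for the methyl member; between the two lies a gap of 2.3 kcal/mol, the trifluoromethyl member being the lower. The trifluoromethyl member's barrier moves by +1.5 kcal/mol from the gas phase to the conductor-like model of toluene, the methyl member's by +2.1 kcal/mol; with its sign, as the methyl member's barrier less the trifluoromethyl member's, the gap reads +1.7 kcal/mol and then +2.3 kcal/mol: a move of 0.6 kcal/mol. Taking the counted pairs of the class together, 532 pairs of 359 reactions, a gap moves by 0.6 kcal/mol in the median where a barrier moves by 2.0 kcal/mol (sizes alone), and by 1.2 kcal/mol or less in eight pairs of ten; where the gap is called in the gas phase, in 355 pairs, the order holds in the conductor-like model of toluene in 325, turns in 2 and is too close to call in 28; this pair is among those counted. Turning to a further pair of the class, the gap in the conductor-like model of toluene is estimated as the gap in the gas phase, plus or minus 1.2 kcal/mol in eight cases of ten; a single barrier is another matter: its median move, 2.0 kcal/mol, is at least twice the gap's, 0.6 kcal/mol; how true the continuum model is lies outside these numbers. With 0.6 kcal/mol, the move of this pair's gap lies within the 1.2 kcal/mol that eight of ten keep; and the order stands: the lower barrier is the trifluoromethyl member's in the gas phase and in the conductor-like model of toluene.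

How often such an estimate holds was counted on some computed cases of the class; for further cases it may hold less often.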